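`CO[C@H:1]([CH2:3][CH:7]=[CH2:5])[C:6](F)=[CH2:9]`

Which number is the barrier of this step, when one saddle point can be quoted as several?

Start with the ring of six atoms that carries every change, C1, C3, C7, C5, C9 and C6, and find it in the reaction as drawn: `CO[C@H:1]([CH2:3][CH:7]=[CH2:5])[C:6](F)=[CH2:9]>>CO/[CH:1]=[C:6](\F)[CH2:9][CH2:5][CH:7]=[CH2:3]`. In the reactant, C1 carries the methoxy group and is joined to both C3 and C6, while C6 carries the fluorine. Two double bonds stand at the far ends of this chain of atoms, C7 to C5 on one side and C6 to C9 on the other.

Now compare the two sides of the arrow. C5-C9 forms and C3-C1 breaks. C7-C3 rises to a double bond, and C1-C6 rises to a double bond. C5-C7 drops to a single bond, and C6-C9 drops to a single bond. At the transition state, the six atoms of this ring lie roughly as in the chair form of cyclohexane.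

The step drawn here, read from left to right, is a Cope rearrangement.

A barrier is a difference between two energies, with the saddle point at the top, which leaves some questions open. How high does the saddle point stand? From which starting point is that height counted? What becomes of the number when other levels of theory are applied to the same structures?

Let us fix our terms. Unless something else is named, an energy here is an electronic energy at ωB97M-V/def2-TZVP on geometries from B3LYP-D3(BJ)/def2-SVP in the gas phase and a barrier is counted from the reactant at its lowest located minimum. On those terms, the step has a 43.1 kcal/mol barrier at ωB97M-V/def2-TZVP//B3LYP-D3(BJ)/def2-SVP in the gas phase, in electronic energy, above the reactant at its lowest located minimum.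

Next, the starting point of the count. The path itself begins at a minimum of its own, and this second zero gives a 39.8 kcal/mol barrier at ωB97M-V/def2-TZVP//B3LYP-D3(BJ)/def2-SVP in the gas phase, in electronic energy, above the minimum at the reactant end of the path.

Now take the level of theory. Level after level on the same structures (the saddle point and the minima on both sides, from B3LYP-D3(BJ)/def2-SVP), the barrier in electronic energy above the reactant at its lowest located minimum in the gas phase reads 35.7 kcal/mol at B3LYP-D3(BJ)/def2-SVP, 35.1 kcal/mol at B3LYP-D3(BJ)/6-31G(d), 40.0 kcal/mol at M06-2X/6-31G(d), 37.4 kcal/mol at PBE0-D3(BJ)/def2-TZVP and 43.1 kcal/mol at ωB97M-V/def2-TZVP.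

How does each of these compare with the level that supplied the geometries? Take the entries one at a time. With B3LYP-D3(BJ)/def2-SVP as the reference, B3LYP-D3(BJ)/6-31G(d)//B3LYP-D3(BJ)/def2-SVP moves the barrier, counted from the reactant at its lowest located minimum, by no more than 0.6 kcal/mol, in electronic energy in the gas phase: the two values count as about the same.

And the next one along? With B3LYP-D3(BJ)/def2-SVP as the reference, M06-2X/6-31G(d)//B3LYP-D3(BJ)/def2-SVP gives a barrier, counted from the reactant at its lowest located minimum, that is 4.3 kcal/mol higher, in electronic energy in the gas phase.

And the one after that? With B3LYP-D3(BJ)/def2-SVP as the reference, PBE0-D3(BJ)/def2-TZVP//B3LYP-D3(BJ)/def2-SVP gives a barrier, counted from the reactant at its lowest located minimum, that is 1.7 kcal/mol higher, in electronic energy in the gas phase.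

Where does the step lead? It ends at the open chain with the new C1-C6 double bond.

The step has a reaction energy of -2.4 kcal/mol at B3LYP-D3(BJ)/def2-SVP in the gas phase, in electronic energy, between the minima at the two ends of the path.

The step shows a reaction energy of -0.5 kcal/mol at ωB97M-V/def2-TZVP//B3LYP-D3(BJ)/def2-SVP in the gas phase, in electronic energy, between the minima at the two ends of the path.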